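Look at the starting material, `C/[CH:5]=[CH:1]/[CH2:2][CH2:4]/[CH:9]=[CH:8]/C(=O)C(F)(F)F`, and at what sits on the atoms that react. C5 carries a methyl group and is doubly bonded to C1. C8 carries the trifluoromethyl ketone and is doubly bonded to C9. Between the two alkenes lie the methylene carbons C2 and C4, joined by a single bond. In the product, `C[C@@H:5]([CH:1]=[CH2:2])[C@H:8](C(=O)C(F)(F)F)[CH:9]=[CH2:4]`, C5 and C8 are bonded to each other, and each has become a stereocentre. What must happen on the way? C5-C8 forms and C2-C4 breaks. C1-C2 rises to a double bond, and so does C4-C9. C5-C1 drops to a single bond, and so does C9-C8. At the transition state the reacting atoms form a ring of six atoms, in the boat shape, with the ketone s-cis.

What would you say from the structures alone? A forecaster who saw no numbers reasoned that making and breaking are coupled in a shift of this kind, so the path should run through a single transition state. It reasoned that the boat shape should cost extra energy, and it expected the effects of the ketone and of the methyl group on the barrier to offset each other. The forecaster mistakenly thought that the ketone would make C8 an accepting terminus (the electrophilic end of that alkene is really the β carbon, C9), and so reasoned that C5-C8 should change before C2-C4. The forecaster judged the driving force to be small, so the transition state should lie in the middle of the path.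

Now walk along the path with me. Two conventions come before anything else. For the energies, energies are given in electronic energy at B3LYP-D3(BJ)/def2-SVP in the gas phase, unless something else is named, and a barrier is counted from the minimum at the reactant end of the path. For the bonds, by bond order is meant the Wiberg bond order in the IAO basis, by charge the IAO charge.

Stop at a point on the way up, and look at the two sigma bonds of the ring: 25% into the stretch of the path in which the bonds change, the electronic energy at B3LYP-D3(BJ)/def2-SVP in the gas phase stands at 29.8 kcal/mol above the minimum at the reactant end of the path; C5-C8 is 2.64 Å long (bond order 0.09), C2-C4 is 2.08 Å long (0.62).

Which of the two moves on next? Keep your eye on the same pair of bonds as the top comes near. There, C2-C4 is further along than C5-C8 at the transition state. Concerning the sequence, the blind forecast that C5-C8 would change before C2-C4 along the path does not hold: along the path C2-C4 changes before C5-C8.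

Where is the top? The transition state lies at 51% of the stretch of the path in which the bonds change. The blind forecast that the transition state would be central holds: judged by how far the bond changes have come, the transition state is central.

How high is it? The climb along this path comes out as a 36.2 kcal/mol barrier in electronic energy above the minimum at the reactant end of the path at B3LYP-D3(BJ)/def2-SVP in the gas phase. On the same geometries the second method yields a 45.4 kcal/mol barrier in electronic energy above the minimum at the reactant end of the path at ωB97M-V/def2-TZVP//B3LYP-D3(BJ)/def2-SVP in the gas phase. As to the height, the blind forecast of 34.0 kcal/mol for the barrier in electronic energy above the minimum at the reactant end of the path at B3LYP-D3(BJ)/def2-SVP in the gas phase lies 2.2 kcal/mol under the calculated value.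

Is there any stop between the two ends? For the course of the path, the blind forecast that the path would run in one stage holds: the path runs in one stage.

Go on to the product end, and look once again at the distance between C5 and C8 and at the gap between the two former methylene carbons: 98% into the stretch of the path in which the bonds change, the electronic energy at B3LYP-D3(BJ)/def2-SVP in the gas phase stands at 22.4 kcal/mol above the minimum at the reactant end of the path; C5-C8 is 1.74 Å long (bond order 0.82), C2-C4 is 2.89 Å long (0.01).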